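What can be read off the drawing before any number is allowed in? The ethyl member runs as `CC/[CH:7]=[N+:4](\C)[CH2-:2].C[C:1](CC#N)=[CH2:9]>>CC[C@H:7]1[N:4](C)[CH2:2][C@@:1](C)(CC#N)[CH2:9]1`. Its dipole `[CH2-:2]/[N+:4](C)=[CH:7]/CC` has an ethyl group on C7, a methyl group on N4 and a plain methylene end at C2. The alkene `[CH2:9]=[C:1](C)CC#N` has a methylene end at C9, while C1 carries a methyl group and a cyanomethyl group. The vinyl member starts from `C=C/[CH:7]=[N+:4](/[CH2-:2])C` and meets the same alkene, with a vinyl group on C7 in place of the ethyl group. C7-C9 forms and C2-C1 forms. C7-N4 drops to a single bond, and C9-C1 drops to a single bond. The varied group therefore sits directly on an atom that gains a bond.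

What has to be known? Does the swap touch the barrier at all, and by how much? Does it reach C2-C1, at the other end of the dipole, or stop at C7-C9?

The energies need a convention: unless something else is named, an energy here is an electronic energy at ωB97M-V/def2-TZVP on geometries from B3LYP-D3(BJ)/def2-SVP in the gas phase and a barrier is counted from the separated molecules. On the barrier itself, from the vinyl member to the ethyl member the barrier in electronic energy above the separated molecules at ωB97M-V/def2-TZVP//B3LYP-D3(BJ)/def2-SVP in the gas phase goes down by 4.0 kcal/mol, from -0.8 kcal/mol to -4.8 kcal/mol.

Now each transition state, where the terms need fixing too: bond orders are Wiberg bond orders in the IAO basis and charges are IAO charges, at B3LYP-D3(BJ)/def2-SVP. How does C7-C9, the bond at the changed atom, stand beside C2-C1? At the transition state of the vinyl member, C2-C1 and C7-C9 are about equally far along, and at the transition state of the ethyl member, C7-C9 and C2-C1 are about equally far along. How far have the bonds come in each member? The mean share of their change in bond order that the two forming bonds have made at the transition state of the vinyl member, 27%, is larger than that at the transition state of the ethyl member, 19%. As for the place on the path, the transition state is early in both members. What of the alkene carbons, and of how evenly the bonds change? The two members are about the same in the charge on C9, the charge on C1 and the synchronicity, all at the transition state.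

Where does each step end? The reaction energy in electronic energy between the separate, relaxed molecules of the two sides at ωB97M-V/def2-TZVP//B3LYP-D3(BJ)/def2-SVP in the gas phase for the vinyl member, -71.0 kcal/mol, is higher than that for the ethyl member, -80.2 kcal/mol. Does the ordering of the two barriers hang on the level of theory? At the geometry's own level, the barrier in electronic energy above the separated molecules at B3LYP-D3(BJ)/def2-SVP in the gas phase for the vinyl member, -3.5 kcal/mol, is higher than that for the ethyl member, -8.1 kcal/mol.

That leaves the two ends of the dipole. What charge sits on the changed atom? The charge on C7 at the transition state of the ethyl member, -0.12 e, is more negative than that at the transition state of the vinyl member, -0.09 e. And on the methylene end? The charge on C2 at the transition state of the ethyl member, -0.34 e, is more negative than that at the transition state of the vinyl member, -0.28 e. Does the charge on C2 go along with the barrier in this pair?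

In this pair the lower barrier in electronic energy above the separated molecules at ωB97M-V/def2-TZVP//B3LYP-D3(BJ)/def2-SVP in the gas phase goes with the more negative charge on C2 at the transition state.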